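Question: how high is the barrier for joining `N#CC[N:6]=[N+:1]=[N-:9]` and `[CH:5]#[C:2]C1CC1` to give `N#CCn1cc(C2CC2)nn1`, and what does that number depend on?

The structures come first. In the azide, N6 carries a methylene group that bears a cyano group, N1 is the central nitrogen, and N9 is the free end. In the alkyne, C2 carries a cyclopropyl ring and C5 carries a hydrogen. N6-C5 forms and N9-C2 forms in the same step, and the product is a five-membered ring.

The forecaster reasoned that the cyano group pulls electrons through the methylene and that the cyclopropyl group gives weakly, so that the electronic pairing would be mild. It reasoned that bending the linear azide and the linear alkyne toward the ring shape would set the barrier. For the reaction energy the forecaster expected a strong release, since an energy-rich dipole and a triple bond would turn into a stabilised ring with two new single bonds.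

The convention for the energies: unless something else is named, an energy here is an electronic energy at ωB97M-V/def2-TZVP on geometries from B3LYP-D3(BJ)/def2-SVP in the gas phase, and a barrier is counted from the separated molecules. The saddle point then stands for a barrier of 19.4 kcal/mol in electronic energy above the separated molecules at ωB97M-V/def2-TZVP//B3LYP-D3(BJ)/def2-SVP in the gas phase. On this number, the blind forecast of 22.0 kcal/mol for the barrier in electronic energy above the separated molecules at ωB97M-V/def2-TZVP//B3LYP-D3(BJ)/def2-SVP in the gas phase lies 2.6 kcal/mol over the calculated value. For the two sides of the reaction the calculation finds a -74.4 kcal/mol reaction energy in electronic energy between the separate, relaxed molecules of the two sides at ωB97M-V/def2-TZVP//B3LYP-D3(BJ)/def2-SVP in the gas phase. The blind forecast of -62.0 kcal/mol for the reaction energy in electronic energy between the separate, relaxed molecules of the two sides at ωB97M-V/def2-TZVP//B3LYP-D3(BJ)/def2-SVP in the gas phase lies 12.4 kcal/mol over the calculated value.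

Now the kind of energy. For the zero-point step, going from electronic energy to electronic energy with zero-point energy at B3LYP-D3(BJ)/def2-SVP in the gas phase moves the barrier, counted from the separated molecules, by 0.7 kcal/mol, which counts as about the same. For the thermal step, going from electronic energy to enthalpy at B3LYP-D3(BJ)/def2-SVP in the gas phase moves the barrier, counted from the separated molecules, by 0.4 kcal/mol, which counts as about the same. The free energy of activation is the difference in free energy between the transition state and the chosen starting point, with the thermal and entropic terms of all motions included at a stated standard state. At the harmonic stage, going from electronic energy to free energy (harmonic, 1 atm) at B3LYP-D3(BJ)/def2-SVP in the gas phase raises the barrier, counted from the separated molecules, by 11.8 kcal/mol. With the other treatment of the low modes, the same saddle point means a barrier of 32.6 kcal/mol in free energy (low modes after Grimme, 1 atm) above the separated molecules at ωB97M-V/def2-TZVP//B3LYP-D3(BJ)/def2-SVP in the gas phase. Changing the standard state of the harmonic value leads to a barrier of 29.3 kcal/mol in free energy (harmonic, 1 M) above the separated molecules at ωB97M-V/def2-TZVP//B3LYP-D3(BJ)/def2-SVP in the gas phase.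

Last, the starting point of the count. The two partners can form a complex ahead of the saddle point, and from there the climb is a barrier of 22.4 kcal/mol in electronic energy above the complex of the two partners at ωB97M-V/def2-TZVP//B3LYP-D3(BJ)/def2-SVP in the gas phase. In free energy the same starting point yields a barrier of 25.3 kcal/mol in free energy (harmonic, 1 M) above the complex of the two partners at ωB97M-V/def2-TZVP//B3LYP-D3(BJ)/def2-SVP in the gas phase. At the level of the geometries, counted from the complex of the two partners the barrier in electronic energy at B3LYP-D3(BJ)/def2-SVP in the gas phase is 4.6 kcal/mol higher than counted from the separated molecules. Keep basis-set superposition in mind: with a double-zeta basis, partners that sit close use each other's basis functions, so the complex and the saddle point both come out a few kcal/mol too low relative to the separated molecules.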